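Start with the ring of six atoms in which the bonds change, and read it off the step as drawn: `CO[B:7](OC)[CH2:4][CH:1]=[CH2:6].C1C[C:8](=[O:5])C1>>CO[B:7](OC)[O:5][C:8]1([CH2:6][CH:1]=[CH2:4])CCC1`. Go round it with me. B7 carries C4, C4 is joined to C1, and C1 is double-bonded to C6. Across the gap, C8 is double-bonded to O5. As drawn, from left to right, this step is an allylboration of a ketone with two like groups, in which the allyl group passes to the carbonyl carbon over a ring of six as boron passes to oxygen, giving a boron alkoxide. What must happen? C6-C8 forms, B7-O5 forms and C4-B7 breaks. C1-C4 rises to a double bond, while C6-C1 and O5-C8 each drop to a single bond.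

So how high is the barrier, and which number has a right to that name? Does the figure stay put when you change the kind of energy? Does it stay put when you change the level?

First, the convention. Barriers are counted from the complex of the two partners; unless something else is named they are given in electronic energy, in the gas phase, at ωB97M-V/def2-TZVP//B3LYP-D3(BJ)/def2-SVP. For the saddle point of this ring, the calculation finds a 16.9 kcal/mol barrier in electronic energy above the complex of the two partners at ωB97M-V/def2-TZVP//B3LYP-D3(BJ)/def2-SVP in the gas phase. Now bring in the zero-point energy, and the same saddle point carries a 17.7 kcal/mol barrier in electronic energy with zero-point energy above the complex of the two partners at ωB97M-V/def2-TZVP//B3LYP-D3(BJ)/def2-SVP in the gas phase. Enthalpy is next, with a 16.1 kcal/mol barrier in enthalpy above the complex of the two partners at ωB97M-V/def2-TZVP//B3LYP-D3(BJ)/def2-SVP in the gas phase.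

And free energy? The free energy of activation is the difference in Gibbs free energy between the saddle point and the starting minimum, the quantity that enters the rate constant of the step. The harmonic treatment gives a 21.1 kcal/mol barrier in free energy (harmonic, 1 atm) above the complex of the two partners at ωB97M-V/def2-TZVP//B3LYP-D3(BJ)/def2-SVP in the gas phase. On the level of the geometries, going from electronic energy to free energy (harmonic, 1 atm) at B3LYP-D3(BJ)/def2-SVP in the gas phase raises the barrier, counted from the complex of the two partners, by 4.2 kcal/mol. Treat the low modes after Grimme, and you read a 20.0 kcal/mol barrier in free energy (low modes after Grimme, 1 atm) above the complex of the two partners at ωB97M-V/def2-TZVP//B3LYP-D3(BJ)/def2-SVP in the gas phase. What about the standard state? Here you find a 20.0 kcal/mol barrier in free energy (low modes after Grimme, 1 M) above the complex of the two partners at ωB97M-V/def2-TZVP//B3LYP-D3(BJ)/def2-SVP in the gas phase, and the harmonic counterpart is a 21.1 kcal/mol barrier in free energy (harmonic, 1 M) above the complex of the two partners at ωB97M-V/def2-TZVP//B3LYP-D3(BJ)/def2-SVP in the gas phase.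

Now keep the geometries and swap the method. Back in electronic energy, the barrier in electronic energy above the complex of the two partners in the gas phase, always with the saddle point and the minima on both sides as optimised at B3LYP-D3(BJ)/def2-SVP, comes to 14.0 kcal/mol at B3LYP-D3(BJ)/def2-SVP, 17.1 kcal/mol at B3LYP/6-31G(d), 15.2 kcal/mol at M06-2X/def2-TZVP, 19.4 kcal/mol at ωB97X-D/def2-TZVP and 16.9 kcal/mol at ωB97M-V/def2-TZVP. How far does each move from the level of the geometries? Taking them one at a time, in electronic energy in the gas phase, the change from B3LYP-D3(BJ)/def2-SVP to B3LYP/6-31G(d)//B3LYP-D3(BJ)/def2-SVP raises the barrier, counted from the complex of the two partners, by 3.1 kcal/mol. Next, in electronic energy in the gas phase, the change from B3LYP-D3(BJ)/def2-SVP to M06-2X/def2-TZVP//B3LYP-D3(BJ)/def2-SVP raises the barrier, counted from the complex of the two partners, by 1.2 kcal/mol. Finally, in electronic energy in the gas phase, the change from B3LYP-D3(BJ)/def2-SVP to ωB97X-D/def2-TZVP//B3LYP-D3(BJ)/def2-SVP raises the barrier, counted from the complex of the two partners, by 5.4 kcal/mol.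

Where does the step lead? The path has a reaction energy in electronic energy between the minima at the two ends of the path at B3LYP-D3(BJ)/def2-SVP in the gas phase that comes to -30.9 kcal/mol. It also has a reaction energy in electronic energy between the minima at the two ends of the path at ωB97M-V/def2-TZVP//B3LYP-D3(BJ)/def2-SVP in the gas phase that comes to -31.5 kcal/mol.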